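What is the barrier of the step `Cl[c:8]1nc[cH:2][n:6][n:9]1.COc1cccc(C[C:3]#[CH:5])c1>>COc1cccc(C[c:3]2[cH:2]cn[c:8](Cl)[cH:5]2)c1.[N:6]#[N:9]`, and how does that number vary with the level of theory and the medium?

The answer starts at `Cl[c:8]1nc[cH:2][n:6][n:9]1`, a six-membered ring with three nitrogen atoms. C8 carries the chlorine atom and is bonded to N9 and to a second ring nitrogen. C2 carries a hydrogen atom and is bonded to N6, and N6 is bonded to N9. C8 and C2 lie opposite each other in the ring. The alkyne `[CH:5]#[C:3]Cc1cccc(OC)c1` has a hydrogen atom on C5, while C3 carries a methylene group that links it to a benzene ring bearing a methoxy group. As drawn, C8-C5 forms and C2-C3 forms, while C8-N9 breaks and N6-C2 breaks. N6 and N9 leave as `N#N`, and the remaining atoms make up the new ring of `COc1cccc(C[c:3]2[cH:2]cn[c:8](Cl)[cH:5]2)c1`, where C8 keeps the chlorine atom and C3 keeps the methylene group.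

Three things are open. Does the path stop at a bicyclic adduct between cycloaddition and loss of dinitrogen? How high is the saddle point above the separated molecules? How far does that height move between levels of theory and between media?

The step drawn here, read from left to right, is a Diels-Alder reaction of a triazine or pyridazine with an alkyne in which dinitrogen leaves in the same kinetic step. From the saddle point the path followed at this level leads down to the aromatic ring and dinitrogen; at the bicyclic adduct's geometry, far below the saddle point, it crosses a nearly flat shelf, falling only a little, without stopping at a minimum: on this path cycloaddition and loss of dinitrogen are one step.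

The height of the saddle point is the next question. Unless the sentence names something else, read every energy as electronic energy at ωB97M-V/def2-TZVP on geometries from B3LYP-D3(BJ)/def2-SVP in the gas phase and every barrier as measured from the separated molecules. This step has a barrier of 20.3 kcal/mol in electronic energy above the separated molecules at ωB97M-V/def2-TZVP//B3LYP-D3(BJ)/def2-SVP in the gas phase.

What do other levels give for the same saddle point on the same geometries? On the geometries optimised at B3LYP-D3(BJ)/def2-SVP, the saddle point's and those of the minima on both sides, the barrier in electronic energy above the separated molecules in the gas phase comes to 16.5 kcal/mol at B3LYP-D3(BJ)/def2-SVP, 17.0 kcal/mol at M06-2X/6-31G(d), 21.3 kcal/mol at M06-2X/def2-TZVP, 16.4 kcal/mol at PBE0-D3(BJ)/def2-TZVP and 20.3 kcal/mol at ωB97M-V/def2-TZVP.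

What does each shift come to against the level that supplied the geometries? With B3LYP-D3(BJ)/def2-SVP as the reference, M06-2X/6-31G(d)//B3LYP-D3(BJ)/def2-SVP moves the barrier, counted from the separated molecules, by no more than 0.5 kcal/mol, in electronic energy in the gas phase: the two values count as about the same. In the second comparison, with B3LYP-D3(BJ)/def2-SVP as the reference, M06-2X/def2-TZVP//B3LYP-D3(BJ)/def2-SVP gives a barrier, counted from the separated molecules, that is 4.8 kcal/mol higher, in electronic energy in the gas phase. In the third comparison, with B3LYP-D3(BJ)/def2-SVP as the reference, PBE0-D3(BJ)/def2-TZVP//B3LYP-D3(BJ)/def2-SVP moves the barrier, counted from the separated molecules, by no more than 0.1 kcal/mol, in electronic energy in the gas phase: the two values count as about the same.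

Two media remain, each treated with two continuum models. For the polar nitrile, going from the gas phase to a conductor-like polarizable continuum model of acetonitrile at B3LYP-D3(BJ)/def2-SVP, in electronic energy, raises the barrier, counted from the separated molecules, by 1.7 kcal/mol, and going from the gas phase to the SMD (solvation model based on density) continuum model of acetonitrile at B3LYP-D3(BJ)/def2-SVP, in electronic energy, raises the barrier, counted from the separated molecules, by 3.1 kcal/mol. For the aromatic hydrocarbon, going from the gas phase to a conductor-like polarizable continuum model of toluene at B3LYP-D3(BJ)/def2-SVP, in electronic energy, moves the barrier, counted from the separated molecules, by 1.0 kcal/mol: the two values count as about the same, while going from the gas phase to the SMD (solvation model based on density) continuum model of toluene at B3LYP-D3(BJ)/def2-SVP, in electronic energy, raises the barrier, counted from the separated molecules, by 2.8 kcal/mol.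

Where does the step lead? The path ends with a -96.5 kcal/mol reaction energy in electronic energy between the minima at the two ends of the path at ωB97M-V/def2-TZVP//B3LYP-D3(BJ)/def2-SVP in the gas phase. The calculation gives a -92.2 kcal/mol reaction energy in electronic energy between the minima at the two ends of the path at B3LYP-D3(BJ)/def2-SVP in the gas phase.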